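`CC[C:8]1=[CH:3][CH2:4][C:7](=O)[O:2][C@@H:6]1c1ccccc1`

Start with the ring in front of you, which has six members. C6 carries the phenyl ring and is bonded to O2. C7 is the carbonyl carbon, bonded to O2 and to C4. C8 carries the ethyl group, sits next to C6 and is double-bonded to C3. Here is the step as drawn: `CC[C:8]1=[CH:3][CH2:4][C:7](=O)[O:2][C@@H:6]1c1ccccc1>>CC/[C:8]([CH:3]=[CH2:4])=[CH:6]\c1ccccc1.O=[C:7]=[O:2]`

The step drawn here, read from left to right, is a retro-hetero-Diels-Alder loss of carbon dioxide from a 3,6-dihydro-2-pyranone to a diene.

Which bonds have to go? C4-C7 breaks and C6-O2 breaks. C3-C8 drops to a single bond. C4-C3 rises to a double bond, C8-C6 rises to a double bond and O2-C7 rises to a double bond.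

How high should the climb be? The forecaster reasoned that two sigma bonds must stretch before the new pi bonds and the second carbon-oxygen double bond are formed. The forecaster thought that benzylic stabilization at C6 and the conjugated diene should bring the barrier below that of the unsubstituted ring.

And where should the step end? The forecaster argued that two sigma bonds are traded for a carbon-carbon pi bond and the very strong bonds of carbon dioxide. The forecaster reasoned that conjugation of the diene with the phenyl ring should tip the balance slightly downhill.

Now turn to the calculation. The level is ωB97M-V/def2-TZVP//B3LYP-D3(BJ)/def2-SVP in the gas phase and the energies are given in electronic energy, unless something else is named; a barrier is counted from the reactant at its lowest located minimum.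

So how high is the climb? The calculation gives the step a barrier in electronic energy above the reactant at its lowest located minimum at ωB97M-V/def2-TZVP//B3LYP-D3(BJ)/def2-SVP in the gas phase that comes to 42.2 kcal/mol. The blind forecast of 36.0 kcal/mol for the barrier in electronic energy above the reactant at its lowest located minimum at ωB97M-V/def2-TZVP//B3LYP-D3(BJ)/def2-SVP in the gas phase lies 6.2 kcal/mol under the calculated value.

What happens if you keep the structures and change the level? Keeping the structures of the saddle point and of the minima on both sides as B3LYP-D3(BJ)/def2-SVP gave them, the barrier in electronic energy above the reactant at its lowest located minimum in the gas phase is 35.2 kcal/mol at B3LYP-D3(BJ)/def2-SVP, 31.4 kcal/mol at B3LYP-D3(BJ)/def2-TZVP, 39.4 kcal/mol at ωB97X-D/6-311+G(d,p) and 42.2 kcal/mol at ωB97M-V/def2-TZVP. Measure two of these against the level of the geometry, one at a time. Set against B3LYP-D3(BJ)/def2-SVP, B3LYP-D3(BJ)/def2-TZVP//B3LYP-D3(BJ)/def2-SVP lowers the barrier, counted from the reactant at its lowest located minimum, by 3.9 kcal/mol, both in electronic energy in the gas phase. Next comes the second comparison: set against B3LYP-D3(BJ)/def2-SVP, ωB97X-D/6-311+G(d,p)//B3LYP-D3(BJ)/def2-SVP raises the barrier, counted from the reactant at its lowest located minimum, by 4.2 kcal/mol, both in electronic energy in the gas phase.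

Where does the path lead? The step has a 0.9 kcal/mol reaction energy in electronic energy between the minima at the two ends of the path at ωB97M-V/def2-TZVP//B3LYP-D3(BJ)/def2-SVP in the gas phase. The same path shows a -1.0 kcal/mol reaction energy in electronic energy between the minima at the two ends of the path at B3LYP-D3(BJ)/def2-SVP in the gas phase. The two sides show a 2.6 kcal/mol reaction energy in electronic energy between the separate, relaxed molecules of the two sides at ωB97M-V/def2-TZVP//B3LYP-D3(BJ)/def2-SVP in the gas phase. The blind forecast of -4.0 kcal/mol for the reaction energy in electronic energy between the separate, relaxed molecules of the two sides at ωB97M-V/def2-TZVP//B3LYP-D3(BJ)/def2-SVP in the gas phase lies 6.6 kcal/mol under the calculated value.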